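The groups at the reacting atoms can be read from the drawing alone: `CC[C:2]#[N+:5][N-:6]C.C[C:8]#[CH:7]>>CC[c:2]1[n:5][n:6](C)[c:8](C)[cH:7]1`. The step drawn here, read from left to right, is a 1,3-dipolar cycloaddition of a nitrile imine to an alkyne.

The nitrile imine is an open chain of three reacting atoms, C2, N5 and N6. C2 is its carbon end: it bears an ethyl group, whose methylene carbon stands next to it, and it is joined to N5 by a triple bond as drawn. N5 is the middle atom, bonded to C2 and N6 alone, with a formal positive charge and no substituent. N6 is the other end, with a formal negative charge and a methyl group. The two formal charges sit on adjacent nitrogens and cancel, leaving the molecule neutral overall.

The alkyne has two reacting atoms. C8 is its internal carbon and carries a methyl group; C7 is its terminal carbon and carries one hydrogen. The two ends of the alkyne are distinct, as are the two ends of the nitrile imine, and the drawing pairs them in one specific way: C2 with C7, N6 with C8.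

Two bonds form, C2-C7 and N6-C8. The new bond C2-C7 joins the carbon with the ethyl group to the carbon with the hydrogen; the new bond N6-C8 joins the two atoms that carry methyl groups. No atom leaves either partner, and no bond is drawn as broken. C2-N5 and C7-C8, both triple in the partners, appear in the product as bonds of a ring. N5 and N6 stay bonded to each other.

In the product the sequence C2, N5, N6, C8, C7 closes on itself, a five-membered ring holding two adjacent nitrogens and three carbons. Its substituents are those of the partners, each on its original atom: ethyl on C2, methyl on N6, methyl on C8, hydrogen on C7. N5 carries no substituent, and the formal charges are gone. The two methyl groups stand on neighbouring ring atoms, N6 and C8, while the ethyl group stands on C2, with C7 and N5 as its ring neighbours. At the saddle point the reacting atoms form a ring of five atoms.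

Energies are electronic, at B3LYP-D3(BJ)/def2-SVP in the gas phase, counted from the complex of the two partners; how far a bond has come means the share made of its change in Wiberg bond order between the path's two ends. The step has a barrier of 11.4 kcal/mol and a reaction energy of -104.0 kcal/mol. The saddle point has C2-C7 at 2.31 Å (bond order 0.22) and N6-C8 at 2.51 Å (bond order 0.16). The 149 steps of its class, computed alike, have a median of 15% for how far the two forming bonds have come at the saddle point, and eight of ten lie between 13% and 17%; here it is 15% on the mean: this step lies inside that span. These steps split at their median reaction energy, -107.9 kcal/mol: the more downhill half has its saddle points at a median of 14%, the other half at 16%: 2 points apart, the more downhill half the less far along, but step by step the tie is weak (a correlation of +0.44 between reaction energy and progress; under +0.50): in this class the two halves do not part clearly; this step is of the less downhill half. Three classes, computed alike and ordered by their median reaction energies, each with that median and, behind it, the median of how far the bonds have come at its saddle points: this step's class, 149 steps: -107.9 kcal/mol, 15%; a rearrangement of an isocyanide to a nitrile, 195 steps: -19.3 kcal/mol, 61%; a Diels-Alder reaction of an azine with an alkene, 210 steps: -7.0 kcal/mol, 42%. Within 2 points of the median of this step's class: there lie eight of ten or more of its steps, and so much a next step of the class has to allow for. At the more reliable ωB97M-V/def2-TZVP the median reaction energy for the Diels-Alder reaction of an azine with an alkene would be about -13 kcal/mol in place of -7.0 kcal/mol.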